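The one bond that has to be made in `C[Si](C)(C)c1ccc[n:9][c:3]1[N:1]=[N+:8]=[N-:6]>>C[Si](C)(C)c1ccc[n:9]2[c:3]1[n:1][n:8][n:6]2` is N9-N6, joining the ring nitrogen N9 to the terminal azide nitrogen N6, and no bond has to be broken.

As drawn, from left to right, this step is an azide-tetrazole ring closure.

On the left side of the drawing, the six-membered ring carries the azide chain N1, N8, N6 on C3, and C3 is bonded to the ring nitrogen N9. The trimethylsilyl group stands on the other ring neighbour of C3. The azide chain is drawn with a formal positive charge on N8 and a formal negative charge on N6. The right side carries no formal charges. The product as drawn has a five-membered ring of four nitrogens and one carbon, fused to the six-membered ring. Its atoms, in sequence around the ring, are N9, C3, N1, N8 and N6.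

Two further bonds take part without being made or broken. The bond orders are of Wiberg's kind, in the IAO basis. In those terms the order of C3-N1 goes up across the step and the order of N8-N6 goes down.

Four questions are open. How high is the barrier to forming N9-N6? Where on the path does the transition state lie? Does the path run through a single stage, or does it pass through an intermediate? And how do the two ends of the path compare in energy?

The level is B3LYP-D3(BJ)/def2-SVP in the gas phase and the energies are given in electronic energy, unless something else is named; a barrier is counted from the minimum at the reactant end of the path.

Taking the path from the reactant end, the matter of an intermediate comes up at once. The path has a single stage.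

At the top of the energy profile, the atoms to look at in the calculation are N9 and N6: 45% into the stretch of the path in which the bonds change, the electronic energy at B3LYP-D3(BJ)/def2-SVP in the gas phase stands at 19.0 kcal/mol above the minimum at the reactant end of the path; N9-N6 is 2.01 Å long (bond order 0.42). As for the place of this saddle point, the transition state comes at 45% of the stretch of the path in which the bonds change. Judged by how far the bond changes have come, the transition state is early.

The height of that point is the barrier of the step. The climb comes out as a barrier in electronic energy above the minimum at the reactant end of the path at B3LYP-D3(BJ)/def2-SVP in the gas phase that comes to 19.0 kcal/mol. Beside it stands a barrier in electronic energy above the minimum at the reactant end of the path at ωB97M-V/def2-TZVP//B3LYP-D3(BJ)/def2-SVP in the gas phase that comes to 19.1 kcal/mol.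

The new bond remains the thing to watch beyond the saddle point. At what place on the path does it pass the midpoint of its change? N9-N6 reaches half of its change at 60% of the stretch of the path in which the bonds change.

Beyond that place, the same pair of atoms is again where to look: 76% into the stretch of the path in which the bonds change, the electronic energy at B3LYP-D3(BJ)/def2-SVP in the gas phase stands at 13.2 kcal/mol above the minimum at the reactant end of the path; N9-N6 is 1.67 Å long (bond order 0.83). At 76% of that stretch the path is not yet at its end: the energy there lies 14.3 kcal/mol above the minimum at the product end of the path. The calculation gives a reaction energy of -1.1 kcal/mol in electronic energy between the minima at the two ends of the path at B3LYP-D3(BJ)/def2-SVP in the gas phase.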